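`CC(C)(C)[N:3]=[N+:5]=[N-:7].C[C:2]#[C:9]Br>>CC(C)(C)[n:3]1[n:5][n:7][c:2](C)[c:9]1Br`

`Fc1ccc([N:3]=[N+:5]=[N-:7])cc1.C[C:2]#[C:9]Br>>C[c:2]1[n:7][n:5][n:3](-c2ccc(F)cc2)[c:9]1Br`

As drawn, from left to right, either reaction is a 1,3-dipolar cycloaddition of an azide to an alkyne.

Same in the tert-butyl member and the 4-fluorophenyl member: the alkyne and the three azide nitrogens. The alkyne carries a methyl group on C2 and a bromine on C9, with C2 and C9 joined by the triple bond. The azide is the chain N3, N5, N7, with the formal plus charge on N5 and the formal minus charge on N7. Two bonds form in each reaction: N3-C9 and N7-C2. No bond breaks as drawn. The one change is the group on N3. In the tert-butyl member, N3 is bonded to the quaternary carbon of a tert-butyl group. In the 4-fluorophenyl member, N3 is bonded to a benzene ring that has fluorine para to N3. Either way, the group sits directly on an atom of the new bond N3-C9, and the bromine sits on the other atom of that bond. Each product is a neutral triazole, a ring of five atoms: N3, N5, N7, C2, C9. Its substituents as drawn: the varied group on N3, bromine on C9, methyl on C2; N5 and N7 carry none.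

All barriers here are electronic energies in the gas phase; a gap is called only where it is larger than 1.0 kcal/mol; a barrier means, for both members, the height above the separated molecules; no structure is optimised anew for either level: the geometries are those of B3LYP-D3(BJ)/def2-SVP.

At B3LYP-D3(BJ)/def2-SVP the barrier is 16.3 kcal/mol for the tert-butyl member and 15.3 kcal/mol for the 4-fluorophenyl member: the two lie 1.0 kcal/mol apart, too close to call.

The tert-butyl member comes to a barrier of 20.0 kcal/mol at B3LYP-D3(BJ)/def2-TZVP, the 4-fluorophenyl member to one of 18.4 kcal/mol; the gap is 1.6 kcal/mol, and the lower barrier is the 4-fluorophenyl member's.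

With the change of level the tert-butyl member's barrier moves by +3.7 kcal/mol and the 4-fluorophenyl member's by +3.1 kcal/mol; with its sign, as the 4-fluorophenyl member's barrier less the tert-butyl member's, the gap reads -1.0 kcal/mol and then -1.6 kcal/mol: a move of 0.6 kcal/mol.

Taking the counted pairs of the class together, 420 pairs of 327 reactions, the same change of level moves a barrier by 3.9 kcal/mol in the median and a pair's gap by 0.3 kcal/mol, sizes without sign; eight of ten gaps move by 0.7 kcal/mol or less; of the 226 pairs whose gap is called at B3LYP-D3(BJ)/def2-SVP, the order is kept at B3LYP-D3(BJ)/def2-TZVP by 183, turned round by 1 and too close to call for 42; the count holds this pair too.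

Should a further pair of this class come up, the gap at B3LYP-D3(BJ)/def2-TZVP is usually found within 0.7 kcal/mol of the gap at B3LYP-D3(BJ)/def2-SVP; a barrier by itself moves by 3.9 kcal/mol in the median, at least twice as far as a gap (0.3 kcal/mol); the 0.7 kcal/mol comes from the spread of the gaps' moves and holds nothing of the error of either level.

With 0.6 kcal/mol, the move of this pair's gap lies within the 0.7 kcal/mol that eight of ten keep; at B3LYP-D3(BJ)/def2-SVP the two are too close to call; at B3LYP-D3(BJ)/def2-TZVP the 4-fluorophenyl member has the lower barrier.

How often such an estimate holds was counted on some computed cases of the class; for further cases it may hold less often.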